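`C=N[CH:6]([OH:9])[CH:1]=[O:4]`

Reading the drawing: in the reactant C6 carries a hydroxyl group, O9-H9, along with a hydrogen, H6, and an imine nitrogen whose other end is a methylene group, and right next to it sits C1, the carbon of an aldehyde group, with O4 as the carbonyl oxygen and one hydrogen of its own. The step as drawn: `C=N[CH:6]([OH:9])[CH:1]=[O:4]>>C=N[C:6](=[O:9])[CH2:1][OH:4]`. A carbon-hydrogen bond forms, a hydrogen-oxygen bond forms, a carbon-hydrogen bond breaks, a hydrogen-oxygen bond breaks, a carbon-oxygen single bond becomes a double bond and a carbon-oxygen double bond becomes a single bond: this step and the other members of its class, steps that start from one molecule, taken from two public data sets and computed anew, share this pattern of bonds. The class takes in which changing bonds share an atom and leaves out all else in a structure; in size the members go up to 10 non-hydrogen atoms.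

The reactant is a single open-chain molecule, and the change is confined to the neighbouring carbons C6 and C1 and their oxygens O9 and O4. Two hydrogens change their place of attachment. H6 passes from C6 to C1: C6-H6 breaks and C1-H6 forms. H9 passes from O9 to O4: O9-H9 breaks and O4-H9 forms. C6-O9 rises to a double bond, and C1-O4 drops to a single bond. At the saddle point C1, H6, C6, O9, H9 and O4 form a ring of six atoms. The product is new in two places: C6 is now a carbonyl carbon, and C1 now bears two hydrogens and a hydroxyl group.

The two barriers told here count from the minimum at the reactant end of the path; in this class one molecule passes through the saddle point; all at B3LYP-D3(BJ)/def2-SVP in the gas phase, the geometries and harmonic frequencies too. Vibrations keep half a quantum each even at absolute zero: the zero-point energy; its change on the way to the saddle point goes into the barrier. A correction of -3.0 kcal/mol leads from this step's barrier of 34.1 kcal/mol in electronic energy to 31.1 kcal/mol with zero-point energy. -4.2 kcal/mol is the median correction over 76 of the class's steps, and -5.1 kcal/mol to -3.3 kcal/mol holds four in five of them; the step told here lies over that range. With 4.2 kcal/mol taken off, the electronic barrier met the barrier with zero-point energy within 0.9 kcal/mol in at least four of five counted steps; the same serves for a further step of the class. Tried on this step: 34.1 kcal/mol with 4.2 kcal/mol taken off comes to 29.9 kcal/mol; the calculation gives 31.1 kcal/mol: 1.2 kcal/mol off, outside the margin.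

How often such an estimate holds was counted on some computed cases of the class; for further cases it may hold less often.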